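`[Pd+:6]<-1([C@@H:2](C(OC)=O)[CH2:4]c2ccc(N/C(=N\C(C)(C)C)Nc3sccn3)nc2)<-[P:1](c2ccccc2[P:5]1(C)C)(C)C`

Our organic partner is a chain of C2 and C4, held on Pd6 through C2, which carries a methyl ester. C4 carries H4, the hydrogen we follow, and a pyridine ring, and at the far end of that ring sits a guanidine whose other nitrogens carry a thiazole ring and a tert-butyl group. Here is the step on our board: `[Pd+:6]<-1([C@@H:2](C(OC)=O)[CH2:4]c2ccc(N/C(=N\C(C)(C)C)Nc3sccn3)nc2)<-[P:1](c2ccccc2[P:5]1(C)C)(C)C>>[PdH+:6]<-1<-2(<-[P:1](C)(C)c3ccccc3[P:5]1(C)C)<-[CH:2](C(OC)=O)=[CH:4]2c1ccc(nc1)N/C(Nc1sccn1)=N\C(C)(C)C`. What happens here is the loss of a beta hydrogen from a cationic palladium alkyl to the metal. In the starting complex Pd6 bears bis(dimethylphosphino)benzene. The source of both geometries and energies is a neural network potential named OrbMol v2. Though it is not drawn, at the start H4 and C4 are already held by Pd6, an agostic contact. As drawn, Pd6-H4 forms, and C4-H4 breaks; C4 joins Pd6 as part of the bound alkene. On Pd6, C2 lies opposite P5 at the start and the former H4 opposite P1 at the end; forms with the ligands rearranged were not examined. The bound alkene ends with its two groups on opposite sides of the double bond. The whole carries a single positive charge, with no counterion.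

The forecast was made blind: the forecaster saw a note on the starting form, the drawing and the kind of step, and no number. The forecaster reasoned that the agostic contact already did much of the work, with the ring pre-organised and no ligand obliged to leave, and looked for a small barrier. H4 would simply shift onto the metal while C2-C4 gained double-bond character. Against that, the new hydride would sit opposite P1, a strong donor, and the electron-rich diphosphine left the cationic metal less hungry for a hydride. The alkene, an electron-poor ester with a pyridyl group, gained conjugation and back-donation, yet its substitution and bulk limited how well it could sit side-on on a cation. The forecaster therefore placed the end somewhat above the agostic start and the saddle only a little above the end, a late transition state. Being late, H4 was taken to be almost at its final distance from Pd6, with C4-H4 largely broken.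

Now we turn to the calculation and ask how far the hydrogen travels. C4-H4 is 1.19 Å in the reactant form and 1.74 Å at the saddle. Pd6-H4 is 1.59 Å at the transition state and 1.58 Å in the product form. How did the forecaster do on those distances? The guess for C4-H4 at the transition state, 1.55 Å, turned out 0.19 Å too short, and the guess of 1.62 Å for Pd6-H4 at the saddle ended up 0.03 Å too long. Next we follow the carbons on the metal. Pd6-C4 is 2.34 Å in the reactant form and 2.30 Å in the transition state. Pd6-C2 is 2.05 Å in the reactant form, 2.14 Å at the saddle and 2.26 Å in the product form. C2-C4 is 1.50 Å in the reactant form, 1.41 Å in the transition state and 1.37 Å in the product form. What do the phosphorus atoms do meanwhile? In the reactant form Pd6-P1 is 2.25 Å, at the saddle point 2.32 Å, in the product form 2.35 Å, and Pd6-P5 goes from 2.33 Å through 2.27 Å at the saddle to 2.23 Å. The angle C2-Pd6-P1 goes from 97° in the reactant form to 97° in the transition state and to 91° in the product form.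

OrbMol v2 was fitted to ωB97M-V/def2-TZVPD, and a small network trained at that level on like steps corrected its electronic energies. We now draw the energy axis on the board. Counting starts at the first minimum, in gas-phase electronic energy, save where noted. We find a barrier that comes to 5.0 kcal/mol in electronic energy. The barrier belongs to a single initial conformer. The end lies 2.6 kcal/mol above the start in electronic energy. In one direction, forward or back, the barrier lies near the method's error. How did the forecast do on the energies? For the barrier in electronic energy the guess was 7.0 kcal/mol, 2.0 kcal/mol too high, and the forecast of 5.0 kcal/mol for the end minus the start in electronic energy came out 2.4 kcal/mol too high. We also write down a free energy barrier of 3.7 kcal/mol at 298 K and one atmosphere (low modes after Grimme), and in free energy at 298 K the end lies at 2.1 kcal/mol against the start. Thermal terms stem from the potential without the correction. Zero-point energy is not part of the electronic energies, and a hydrogen moves in this step. The other steps of the cycle were not computed.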